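The question: how high is the barrier of the step `FC(F)(F)[C:4]([O:6][C@@H:1](c1ccccc1Cl)[CH:5]=[CH2:8])=[NH:3]>>FC(F)(F)[C:4](=[O:6])[NH:3][CH2:8]/[CH:5]=[CH:1]/c1ccccc1Cl`, and what does its transition state look like?

The first thought on seeing the structures was that the trifluoromethyl group on C4 would pull electrons hard from the imidate carbon and leave N3 only modestly nucleophilic. The forecaster reasoned that the aryl ring on C1 should support partial positive character there as O6-C1 stretched. The conjugated double bond C1-C5 of the product was expected to add driving force, and the forming amide carbonyl should add more. From these points the forecaster concluded that O6-C1 would be stretched well on its way to breaking at the transition state, and that N3-C8 would still be noticeably longer. It pictured a loose ring of six atoms at the saddle point. The forecaster judged that both changes would be partial and neither near complete, and it thought the strong driving force would pull the saddle toward the reactant side only mildly. The transition state should therefore be central. For the barrier the forecaster assumed that an intramolecular step would pay a small entropic penalty. The stabilisation at C1 was expected to lower it slightly from a plain allyl case.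

The step drawn here, read from left to right, is a [3,3]-sigmatropic rearrangement of an allylic imidate to an amide (the Overman type).

The drawing fixes which bonds must change. On the left, C4 carries the trifluoromethyl group, a double bond to N3 and a single bond to O6, and O6 is joined to C1. C1 bears the aryl ring with its chlorine and the vinyl unit C5-C8. On the right, N3-C8 forms and O6-C1 breaks. C4-O6 rises to a double bond and N3-C4 drops to a single bond. In the same step C1-C5 rises to a double bond and C5-C8 drops to a single bond. The reacting atoms N3, C4, O6, C1, C5 and C8 make up a ring of six atoms, and at the saddle point they lie roughly as in the chair form of cyclohexane.

Now the energies: here the level is ωB97M-V/def2-TZVP//B3LYP-D3(BJ)/def2-SVP in the gas phase, energies are told in free energy (low modes after Grimme, 1 M) and a barrier is measured from the reactant at its lowest located minimum, save where something else is named. The climb comes out as a 33.2 kcal/mol barrier above the reactant at its lowest located minimum, in free energy (low modes after Grimme, 1 M) at ωB97M-V/def2-TZVP//B3LYP-D3(BJ)/def2-SVP in the gas phase. The blind forecast of 26.5 kcal/mol for the barrier in free energy (low modes after Grimme, 1 M) above the reactant at its lowest located minimum at ωB97M-V/def2-TZVP//B3LYP-D3(BJ)/def2-SVP in the gas phase came out 6.7 kcal/mol too low. The step as a whole comes to a reaction energy of -17.7 kcal/mol between the reactant and the product, each at its lowest located minimum, in free energy (low modes after Grimme, 1 M) at ωB97M-V/def2-TZVP//B3LYP-D3(BJ)/def2-SVP in the gas phase.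

The saddle point itself carries a single imaginary frequency of 310i cm-1, and the path runs in one stage. Within that mode, N3-C8 makes up 54% of the stretching of the two forming and breaking bonds in the imaginary mode, and O6-C1 makes up 46% of the stretching of the two forming and breaking bonds in the imaginary mode.

Next come the two bonds in turn. The forming bond reaches N3-C8 at 1.45 Å at the product end of the path, and the saddle point has N3-C8 at 2.36 Å at the transition state. The forecast of 2.30 Å for N3-C8 came out 0.06 Å too short, which counts as a hit. The breaking bond starts from O6-C1 at 1.44 Å at the reactant end of the path, and the saddle point has O6-C1 at 2.04 Å at the transition state. The forecast of 2.05 Å for O6-C1 came out 0.01 Å too long, which counts as a hit.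

What remains is how far each bond has come, and here by bond order is meant the Wiberg bond order in the IAO basis, by charge the IAO charge, at B3LYP-D3(BJ)/def2-SVP. Around the ring stand a C4-O6 bond order of 1.38 at the transition state and a C1-C5 bond order of 1.33. Beside them come an N3-C4 bond order of 1.58 and a C5-C8 bond order of 1.60. The ring's two decisive bonds show an N3-C8 bond order of 0.22 and an O6-C1 bond order of 0.32. Atom O6 carries a charge of -0.33 e on O6 at the reactant end of the path and then a charge of -0.45 e on O6 at the transition state. Atom C8 carries a charge of -0.27 e on C8 at the reactant end of the path and then a charge of -0.17 e on C8 at the transition state. Along the path O6-C1 changes before N3-C8, and at the transition state, N3-C8 is less advanced than O6-C1. In figures, N3-C8 has made 22% of its change in bond order at the transition state, and O6-C1 has made 64% of its change in bond order. On average the two forming and breaking bonds stand at 43% of their change in bond order. The blind forecast that the transition state would be central holds: the transition state is central.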